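How high is the barrier of this step, and which of the numbers people quote for it is "the barrier"?

Let us start with what the drawing shows: `CCC[CH2:8][OH:7].C[C@H](C(F)F)[CH:1]=[O:4]>>CCC[CH:8]=[O:7].C[C@H](C(F)F)[CH2:1][OH:4]`. On the left, C8 carries O7, a propyl chain and H8, and H7 is bound to O7. C1 is a carbonyl carbon, double-bonded to O4. Next to C1 stands a carbon bearing a methyl group and a difluoromethyl group. On the right, the former H8 is bound to C1 and the former H7 to O4. So H8-C8 and O7-H7 break, while H8-C1 and H7-O4 form. C8-O7 rises to a double bond and C1-O4 drops to a single bond.

The step drawn here, read from left to right, is an uncatalysed transfer of two hydrogens from an alcohol to a carbonyl group.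

The forecaster pictured both hydrogens moving in one event through a cyclic arrangement. It reasoned that stretching H8-C8 would be the costly part. The forecaster expected the shift of H7 to pay back only part of that. Charge separation should arise at the transition state, with no metal or acid to polarise the carbonyl. The forecaster judged that the difluoromethyl group would help the delivery of H8, and that the branching next to C1 would cancel this help.

The forecaster thought the two sides should lie close together, since one aldehyde and alcohol pair would be traded for another. It reasoned that the difluoromethyl group would destabilise the neighbouring carbonyl, and that the branching would oppose this. The forecaster concluded that the balance would tip slightly toward reducing the fluorinated partner.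

Now for the numbers. Energies are given in electronic energy at ωB97M-V/def2-TZVP//B3LYP-D3(BJ)/def2-SVP in the gas phase and a barrier is counted from the separated molecules, unless something else is named. On that footing, the calculation finds a 24.6 kcal/mol barrier at ωB97M-V/def2-TZVP//B3LYP-D3(BJ)/def2-SVP in the gas phase, in electronic energy, above the separated molecules. The blind forecast of 38.0 kcal/mol for the barrier in electronic energy above the separated molecules at ωB97M-V/def2-TZVP//B3LYP-D3(BJ)/def2-SVP in the gas phase proved 13.4 kcal/mol too high.

This is only the first of several kinds of energy. With zero-point energy added, the figure is a 21.9 kcal/mol barrier at ωB97M-V/def2-TZVP//B3LYP-D3(BJ)/def2-SVP in the gas phase, in electronic energy with zero-point energy, above the separated molecules. Enthalpy gives a 21.2 kcal/mol barrier at ωB97M-V/def2-TZVP//B3LYP-D3(BJ)/def2-SVP in the gas phase, in enthalpy, above the separated molecules.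

The free energy of activation is the Gibbs free energy of the saddle point minus that of the starting point. The harmonic treatment gives a 34.4 kcal/mol barrier at ωB97M-V/def2-TZVP//B3LYP-D3(BJ)/def2-SVP in the gas phase, in free energy (harmonic, 1 atm), above the separated molecules. Changing the treatment of the low modes brings a 35.5 kcal/mol barrier at ωB97M-V/def2-TZVP//B3LYP-D3(BJ)/def2-SVP in the gas phase, in free energy (low modes after Grimme, 1 atm), above the separated molecules. Changing the standard state brings a 32.5 kcal/mol barrier at ωB97M-V/def2-TZVP//B3LYP-D3(BJ)/def2-SVP in the gas phase, in free energy (harmonic, 1 M), above the separated molecules, and with both changes we arrive at a 33.6 kcal/mol barrier at ωB97M-V/def2-TZVP//B3LYP-D3(BJ)/def2-SVP in the gas phase, in free energy (low modes after Grimme, 1 M), above the separated molecules.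

Where does the count begin? Counted from the complex of the two partners the barrier in electronic energy at B3LYP-D3(BJ)/def2-SVP in the gas phase is 8.7 kcal/mol higher than counted from the separated molecules. The depth of the complex is no sharp number here: in a double-zeta basis close partners borrow each other's basis functions, and that lowers both the complex and the transition state by a few kcal/mol against the separated molecules.

A second zero puts the saddle point at a 30.2 kcal/mol barrier at ωB97M-V/def2-TZVP//B3LYP-D3(BJ)/def2-SVP in the gas phase, in electronic energy, above the complex of the two partners. The free-energy counterpart is a 28.3 kcal/mol barrier at ωB97M-V/def2-TZVP//B3LYP-D3(BJ)/def2-SVP in the gas phase, in free energy (harmonic, 1 M), above the complex of the two partners.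

Where does the step lead? The path ends at a -5.8 kcal/mol reaction energy at ωB97M-V/def2-TZVP//B3LYP-D3(BJ)/def2-SVP in the gas phase, in electronic energy, between the minima at the two ends of the path. A second level gives a -6.9 kcal/mol reaction energy at B3LYP-D3(BJ)/def2-SVP in the gas phase, in electronic energy, between the minima at the two ends of the path. The separated molecules show a -3.4 kcal/mol reaction energy at ωB97M-V/def2-TZVP//B3LYP-D3(BJ)/def2-SVP in the gas phase, in electronic energy, between the separate, relaxed molecules of the two sides. The blind forecast of -2.0 kcal/mol for the reaction energy in electronic energy between the separate, relaxed molecules of the two sides at ωB97M-V/def2-TZVP//B3LYP-D3(BJ)/def2-SVP in the gas phase proved 1.4 kcal/mol too high, which counts as a hit.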